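The forecaster could see the two structures, the bonds that change, the level and the medium; it could see no number of the calculation. The step as drawn is `CCC[c:7]1[cH:3][cH:10][cH:12][c:9]([O:13][CH2:5][CH:4]=[CH2:8])[cH:1]1>>CCC[C:7]1=[CH:3][CH:10]=[CH:12][C:9](=[O:13])[C@@H:1]1[CH2:8][CH:4]=[CH2:5]`.

The ring carbon C9 carries O13, and O13 carries the allyl chain through C5. C8 is the terminal carbon of that chain, and C1 stands next to C9 in the ring. C7, the other ring neighbour of C1, carries the propyl group. O13-C5 breaks and C1-C8 forms. C5-C4 rises to a double bond, C4-C8 drops to a single bond, and C9-O13 rises to a double bond.

The step drawn here, read from left to right, is a Claisen-type [3,3]-sigmatropic rearrangement of an allyl vinyl or allyl aryl ether, sulfide or amine.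

What should this step cost, and what should its transition state look like? The forecaster reasoned that the main cost lies in the benzene ring, and that the incipient carbonyl at C9 repays it only in part. The forecaster judged the propyl group on C7 a minor matter, because the chain could turn away. That cost was thought to raise the barrier and to push the transition state toward an even six-membered arrangement. Both the breaking and the forming bond should be stretched to a similar degree. The forecaster argued that O13-C5 would be slightly longer than C1-C8, because the carbon-oxygen bond would be weaker and the developing carbonyl would ease its cleavage. The forecaster pictured the transition state as central between reactant and product.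

How high is the climb? The setting, unless another is named: electronic energy, B3LYP-D3(BJ)/def2-TZVP//B3LYP-D3(BJ)/def2-SVP, the gas phase, with a barrier measured from the minimum at the reactant end of the path. The calculation gives a barrier of 31.5 kcal/mol above the minimum at the reactant end of the path, in electronic energy at B3LYP-D3(BJ)/def2-TZVP//B3LYP-D3(BJ)/def2-SVP in the gas phase. The blind forecast of 31.0 kcal/mol for the barrier in electronic energy above the minimum at the reactant end of the path at B3LYP-D3(BJ)/def2-TZVP//B3LYP-D3(BJ)/def2-SVP in the gas phase came out 0.5 kcal/mol too low, which counts as a hit. The step as drawn carries a reaction energy of 10.5 kcal/mol between the minima at the two ends of the path, in electronic energy at B3LYP-D3(BJ)/def2-TZVP//B3LYP-D3(BJ)/def2-SVP in the gas phase.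

What kind of saddle point is this? The optimised structure has a single imaginary frequency of 382i cm-1, and the path has a single stage. The motion in that mode is shared: C1-C8 makes up 48% of the stretching of the two forming and breaking bonds in the imaginary mode, and O13-C5 makes up 52% of the stretching of the two forming and breaking bonds in the imaginary mode. Its shape is a chair: the six atoms of the ring in which the bonds form and break lie roughly as in the chair form of cyclohexane.

How long are the two bonds there? The yardstick for the new bond is a C1-C8 distance of 1.57 Å at the product end of the path, and the optimised transition state has a C1-C8 distance of 2.20 Å at the transition state. The forecast of 2.20 Å for C1-C8 came out exactly right, which counts as a hit. The breaking bond starts from an O13-C5 distance of 1.42 Å at the reactant end of the path and reaches an O13-C5 distance of 2.12 Å at the transition state. The forecast of 2.25 Å for O13-C5 came out 0.13 Å too long, which counts as a hit. The guess that O13-C5 would be slightly longer than C1-C8 did not hold, however: O13-C5 is the shorter of the two.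

What of the other bonds? Charges are IAO charges and bond orders are Wiberg bond orders in the IAO basis, at B3LYP-D3(BJ)/def2-SVP. The carbonyl bond stands at a C9-O13 bond order of 1.44 at the transition state. The allyl chain has a C5-C4 bond order of 1.51 and a C4-C8 bond order of 1.42. The two ring bonds at C1 come to a C1-C9 bond order of 1.17 and a C7-C1 bond order of 1.24. Across the ring the calculation has a C12-C10 bond order of 1.59, a C10-C3 bond order of 1.29 and a C3-C7 bond order of 1.54.

What do the atoms of the breaking bond carry? Oxygen shows a charge of -0.33 e on O13 at the reactant end of the path and a charge of -0.45 e on O13 at the transition state. Its allyl neighbour shows a charge of -0.04 e on C5 at the reactant end of the path and a charge of -0.15 e on C5 at the transition state.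

How far has each of the two main bonds come, and where does that place the transition state? The structure pairs a C1-C8 bond order of 0.37 with an O13-C5 bond order of 0.30. C1-C8 has made 40% of its change in bond order, and O13-C5 has made 69% of its change in bond order. The two forming and breaking bonds have made 54% of their change in bond order on average. The blind forecast that the transition state would be central holds: the saddle point is central.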